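`C[N:1]1[C:7](=[O:2])[C:4](=O)[C:6](Cl)=[C:8]1c1c(F)c(F)c(F)c(F)c1F>>C/[N:1]=[C:8](\c1c(F)c(F)c(F)c(F)c1F)[C:6](Cl)=[C:4]=O.[C-:7]#[O+:2]`

`C[N:1]1[C:7](=[O:2])[C:4](=O)[C:6](Cl)=[C:8]1c1cc(F)cc(F)c1>>C/[N:1]=[C:8](\c1cc(F)cc(F)c1)[C:6](Cl)=[C:4]=O.[C-:7]#[O+:2]`

The two reactions drawn here belong to one class: read from left to right, each is a loss of carbon monoxide from a pyrrole-2,3-dione to an imidoylketene.

The core is the same in the pentafluorophenyl member and the 3,5-difluorophenyl member: each reactant is a five-membered ring of one nitrogen and four carbons. N1 bears a methyl group and is bonded to the carbonyl carbon C7, whose oxygen is O2. C7 is bonded to a second carbonyl carbon, C4, and C4 is bonded to C6, which bears a chlorine atom. C6 is double-bonded to C8, and C8 is in turn bonded to N1. In both reactions two bonds break, N1-C7 and C7-C4, and the ring opens. N1-C8 rises to a double bond. C6-C8 drops to a single bond. C4-C6 rises to a double bond. C7-O2 rises to a triple bond. The one group that is changed is the aryl ring on C8. C8 neither gains nor loses a neighbour, and it stands next to N1, an end of a breaking bond. The pentafluorophenyl member has fluorine on all five free carbons of that ring. The 3,5-difluorophenyl member has fluorine on the two carbons meta to the attachment and hydrogen on the other three. The products are carbon monoxide, made of C7 and O2, and an open-chain imidoylketene, in which the methyl-bearing N1 is double-bonded to C8, and C6, with its chlorine, links C8 to the carbonyl carbon C4.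

A barrier means, for both members, the height above the reactant at its lowest located minimum; each structure is optimised at B3LYP-D3(BJ)/def2-SVP, and the harmonic frequencies are computed on it at the same level; at 1.0 kcal/mol or less a gap counts as too close to call; the level and the medium stay the same throughout: B3LYP-D3(BJ)/def2-SVP, in the gas phase; the free energies are for 298.15 K, each molecule taken as an ideal gas at 1 atm.

The pentafluorophenyl member's barrier stands at 48.2 kcal/mol and the 3,5-difluorophenyl member's at 49.9 kcal/mol in electronic energy: the two lie 1.7 kcal/mol apart, and the pentafluorophenyl member has the lower barrier.

The pentafluorophenyl member comes to a barrier of 43.1 kcal/mol in free energy, the 3,5-difluorophenyl member to one of 44.4 kcal/mol: the pentafluorophenyl member has the lower one, by 1.3 kcal/mol.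

Going from electronic energy to free energy, the barrier of the pentafluorophenyl member moves by -5.1 kcal/mol, that of the 3,5-difluorophenyl member by -5.5 kcal/mol: the gap (the 3,5-difluorophenyl member's barrier less the pentafluorophenyl member's) goes from +1.7 kcal/mol to +1.3 kcal/mol and so moves by 0.4 kcal/mol.

With 202 pairs of 139 reactions of this class counted, the same change of the kind of energy moves a barrier by 4.6 kcal/mol in the median and a pair's gap by 0.3 kcal/mol, sizes without sign; eight of ten gaps move by 0.8 kcal/mol or less; the order that is called in electronic energy, in 139 pairs, stands in free energy in 133, is turned round in none and is too close to call in 6; the count holds this pair too.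

When a further pair of the class is taken up, the gap in electronic energy carries over to free energy as it is, within 0.8 kcal/mol in eight cases of ten; the barriers themselves move at least twice as far: 4.6 kcal/mol in the median against 0.3 kcal/mol; how true the harmonic treatment is lies outside these numbers.

This pair's gap moves by 0.4 kcal/mol, within the 0.8 kcal/mol that eight of ten keep; the order of the two holds, with the pentafluorophenyl member the lower in electronic energy as in free energy.

How often such an estimate holds was counted on some computed cases of the class; for further cases it may hold less often.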